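I start where the forecaster started. The forecaster thought of a ring closure inside one molecule. Here is the reactant: `N#[N+][C:5](=C[O-])[C:6]#[N:1]`. I read it as drawn. C5 carries three things: the diazonium group, the cyano group through C6, and a double bond to the carbon that bears the negative oxygen. N1 is the nitrogen at the end of the cyano group.

Now the product: `[N-]=N[C@:5]1(C=O)[N+:1]#[C:6]1`. N1, C5 and C6 make a ring of three atoms. The oxygen now belongs to an aldehyde group. The negative charge is drawn on the outer nitrogen of the two that hang on C5. The positive charge is drawn on N1. One bond is new. N1-C5 forms.

How did the forecaster get to its guesses? The forecaster pictured N1 bending back onto C5 while the oxygen end pushed electrons toward C5. The forecaster reasoned that the reactant spreads its charge over the oxygen end and the cyano group. It reasoned that ring closure would destroy this spreading. The forecaster judged that a triple bond inside so small a ring would be costly to build. It thought that the negative nitrogen end would be left cut off from the conjugated system. The forecaster concluded that the barrier should be large. It expected a transition state that would look like the product, with the new bond mostly made. For N1-C5 it guessed a distance that should still be longer than a finished bond.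

I hold that there and turn to the calculation. Geometry comes before energy. The reacting atoms form a ring of three atoms at the saddle point. The calculation gives N1-C5 measuring 1.90 Å at the transition state. For the closed ring it gives N1-C5 measuring 1.51 Å at the product end of the path. The saddle point has a single imaginary frequency of 536i cm-1. As for the course of the path, the path has a single stage.

Next I ask how much bonding there is. A word on terms: by bond order is meant the Wiberg bond order in the IAO basis, by charge the IAO charge, at B3LYP-D3(BJ)/def2-SVP. The calculation finds a bond order of 0.35 for N1-C5 at the transition state. Inside the ring it finds a bond order of 2.44 for N1-C6 and a bond order of 0.82 for C6-C5. On the new bond, N1-C5 has made 39% of its change in bond order.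

What about the charges on the two atoms that join? On the nitrogen the calculation puts a charge of -0.21 e on N1 at the reactant end of the path and a charge of -0.12 e on N1 at the transition state. On the carbon it puts a charge of -0.15 e on C5 at the reactant end of the path and a charge of -0.04 e on C5 at the transition state.

Now I need energies. The convention comes with them: what follows is electronic energy at ωB97M-V/def2-TZVP on geometries from B3LYP-D3(BJ)/def2-SVP in the gas phase wherever nothing else is named, with each barrier counted from the minimum at the reactant end of the path. How high is the saddle point? According to the calculation, the same saddle point gives a barrier in electronic energy above the minimum at the reactant end of the path in the gas phase of 62.2 kcal/mol at B3LYP-D3(BJ)/def2-SVP, 60.9 kcal/mol at M06-2X/def2-TZVP and 59.3 kcal/mol at ωB97M-V/def2-TZVP. Where does the closed ring lie? The calculation gives a reaction energy of 48.2 kcal/mol in electronic energy between the minima at the two ends of the path at ωB97M-V/def2-TZVP//B3LYP-D3(BJ)/def2-SVP in the gas phase.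

I go through the guesses one at a time. On the distance: the blind forecast of 1.75 Å for N1-C5 at the transition state came out 0.15 Å too short, which counts as a hit. On where the saddle point lies along the path: the blind forecast that the transition state would be late does not hold: the transition state is early. On the height: the blind forecast of 40.0 kcal/mol for the barrier in electronic energy above the minimum at the reactant end of the path at ωB97M-V/def2-TZVP//B3LYP-D3(BJ)/def2-SVP in the gas phase came out 19.3 kcal/mol too low.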